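In the step `C[C:6](/[N:5]=[CH:7]\O)=[CH2:8]>>C[C:6]1=[N:5][CH:7](O)[CH2:8]1`, a methyl group sits on C6, a hydroxyl group and one hydrogen on C7, two hydrogens on C8, and N5 carries no group of its own. The bonds that change in this step: a carbon-carbon bond forms, a carbon-nitrogen single bond becomes a double bond, a carbon-carbon double bond becomes a single bond and a carbon-nitrogen double bond becomes a single bond; the members of its class, steps that start from one molecule, drawn from a public data set and recomputed here, share this pattern. Membership goes by the changing bonds and by which of them share an atom, not by what else the molecule bears; the largest member has 10 non-hydrogen atoms. The reactant `[CH2:8]=[C:6](C)/[N:5]=[CH:7]\O` is an open chain in which four atoms carry the whole change, in the order C8, C6, N5, C7. Its two double bonds, C6-C8 and C7-N5, are linked through the single bond C6-N5. C8 and C7 are the two ends of this stretch, and C6 between them has no hydrogen. Those two ends are the atoms that join: C7-C8 forms. In the same step C6-C8 drops to a single bond, C6-N5 rises to a double bond and C7-N5 drops to a single bond. At the saddle point the reacting atoms form a ring of four atoms. The product `C[C:6]1=[N:5][CH:7](O)[CH2:8]1` is a four-membered ring, closed by the new carbon-carbon bond, with a carbon-nitrogen double bond inside it. C7 is now a saturated ring carbon, and C8 a ring methylene carbon bonded to two carbons. Both barriers are electronic energies in the gas phase, counted from the minimum at the reactant end of the path, on geometries from B3LYP-D3(BJ)/def2-SVP. At B3LYP/def2-SVP this step's barrier is 49.8 kcal/mol, at B3LYP-D3(BJ)/def2-SVP 49.7 kcal/mol: a move by -0.1 kcal/mol. Among the 289 steps of its class computed alike the median move is -0.3 kcal/mol; between -0.8 kcal/mol and +0.1 kcal/mol lie eight of ten: this step lies inside that span. A small median move, -0.3 kcal/mol: the allowance is what to mind; the barrier at B3LYP-D3(BJ)/def2-SVP of a next step computed alike is estimated by its barrier at B3LYP/def2-SVP with the class's median added, give or take 0.5 kcal/mol: the sum lay that near in eight of ten or more of the steps counted. With nothing added this step's barriers at B3LYP/def2-SVP and at B3LYP-D3(BJ)/def2-SVP lie 0.1 kcal/mol apart; with the median added the sum reads 49.5 kcal/mol and misses by 0.2 kcal/mol: within the allowance; on this step the median added makes the miss larger, not smaller. This step is itself among the 289 steps counted.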